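`CC(C)(C)O[C:5]1=[CH:4][C:6](=O)[C@@H:7]1C#N`

I start with what sits where on the drawing. The starting material is a four-membered carbon ring with a carbonyl in it. The tert-butoxy group hangs through its oxygen on C5, one of the two alkene carbons of the ring. The other alkene carbon, C4, carries only a hydrogen and is bonded to the carbonyl carbon C6. The fourth ring atom, C7, is the saturated one: it carries a hydrogen and the cyano group, and it joins C5 to C6. So the two substituents stand on neighbouring ring atoms, and the cyano group sits right next to the carbonyl.

The step as drawn is `CC(C)(C)O[C:5]1=[CH:4][C:6](=O)[C@@H:7]1C#N>>CC(C)(C)O/[C:5]([CH:4]=[C:6]=O)=[CH:7]/C#N`.

The step drawn here, read from left to right, is an electrocyclic ring opening of a cyclobutenone to a vinylketene.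

Reading across the arrow, C6-C7 breaks, and it is the one bond that does. C6-C4 rises to a double bond, C5-C7 rises to a double bond, and C4-C5 drops to a single bond. On the right, C4, C6 and the oxygen make up the ketene unit. The tert-butoxy and cyano groups now stand on the two ends of the new double bond between C5 and C7.

From the structures one would expect a single concerted process with no intermediate. The forecaster reasoned that the ring bond and the pi system would reorganize in one continuous stage. The forecaster thought the tert-butoxy group on C5 would feed electron density into the developing C5-C7 double bond, which would lower the cost of breaking C6-C7. It reasoned that the cyano group should stabilize the character that C7 would take on as the bond lengthened. The forecaster argued that opening the ring and placing the two groups on one double bond should both favour the product. It concluded that the reaction should be close to thermoneutral or mildly downhill, and that the transition state should therefore lie roughly midway along the path. The forecaster also reasoned that the sigma bond would have to break while the pi system was only partly rearranged, and that the two groups should bring the barrier down from that of the parent ring.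

Now to the calculation. In what follows, energies are given in electronic energy at B3LYP-D3(BJ)/def2-SVP in the gas phase, unless something else is named, and a barrier is counted from the minimum at the reactant end of the path. Likewise, charges are IAO charges and bond orders are Wiberg bond orders in the IAO basis.

For anyone who draws arrows, the bond to keep an eye on along the path is C6-C7. 2% into the stretch of the path in which the bonds change, the electronic energy at B3LYP-D3(BJ)/def2-SVP in the gas phase stands at 7.6 kcal/mol above the minimum at the reactant end of the path; C6-C7 is 1.67 Å long (bond order 0.79).

Where along the stretch does this bond reach the middle of its change? C6-C7 is half changed at 47% of the stretch of the path in which the bonds change.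

And where along the same stretch does the top of the climb sit? The transition state lies at 58% of that stretch. The blind forecast that the transition state would be central does not hold: judged by how far the bond changes have come, the transition state is late.

How high is that top? The climb comes out as a barrier in electronic energy above the minimum at the reactant end of the path at B3LYP-D3(BJ)/def2-SVP in the gas phase that comes to 19.7 kcal/mol. Beside it stands a barrier in electronic energy above the minimum at the reactant end of the path at ωB97M-V/def2-TZVP//B3LYP-D3(BJ)/def2-SVP in the gas phase that comes to 22.8 kcal/mol. As for the height of the climb, the blind forecast of 25.0 kcal/mol for the barrier in electronic energy above the minimum at the reactant end of the path at B3LYP-D3(BJ)/def2-SVP in the gas phase lies 5.3 kcal/mol over the calculated value.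

Now the course of the whole path: the blind forecast that the path would run in one stage holds: along the path the bonds change in one stage.

Then comes the far side of the top, and C6-C7 is again the bond to look at. 75% into the stretch of the path in which the bonds change, the electronic energy at B3LYP-D3(BJ)/def2-SVP in the gas phase stands at 18.0 kcal/mol above the minimum at the reactant end of the path; C6-C7 is 2.36 Å long (bond order 0.20).

At 75% of that stretch the path is not yet at its end: the energy there lies 18.8 kcal/mol above the minimum at the product end of the path. The calculation finds a reaction energy in electronic energy between the minima at the two ends of the path at B3LYP-D3(BJ)/def2-SVP in the gas phase that comes to -0.8 kcal/mol. This step's reaction energy is better taken from ωB97M-V/def2-TZVP, which on the same geometries gives +2.2 kcal/mol. Whether the step is uphill or downhill therefore depends on the level.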